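In `COC(=O)[C:9](=[CH2:7])[CH2:2][N+:4](C)(C)[O-:8]>>COC(=O)[C:9]([CH2:7][O:8][N:4](C)C)=[CH2:2]`, the bond to be made is C7-O8 and the bond to be broken is C2-N4. The step drawn here, read from left to right, is a [2,3]-Meisenheimer rearrangement of an allylic amine oxide. The reactant carries two formal charges: the positive one stands on N4 and the negative one on O8. N4 has four bonds, to O8, to two methyl groups and to the methylene carbon C2. C2 is joined to C9, which bears the methyl ester group through its carbonyl carbon and is doubly bonded to the terminal methylene carbon C7. The reacting atoms form a chain of five, C7, C9, C2, N4 and O8, and its two ends are the atoms that become bonded. In the product, which carries no formal charges, O8 links C7 to N4, and N4 has three bonds. C7-C9 drops to a single bond and C9-C2 rises to a double bond. C2 is the terminal methylene carbon of the product, and C7 is a methylene carbon bonded to O8. Every barrier is taken from the reactant at its lowest located minimum; a solvent model enters by single points alone, on the geometries optimised in the gas phase; the level is B3LYP-D3(BJ)/def2-SVP throughout, and the kind of energy is electronic. From the gas phase to a conductor-like polarizable continuum model of acetonitrile this step's barrier goes from 9.6 kcal/mol to 12.4 kcal/mol; that makes a shift of +2.8 kcal/mol. Taking the 91 counted steps of the class together, the median of the shifts is +4.3 kcal/mol, and +2.1 kcal/mol to +5.6 kcal/mol is the span of eight in ten; this step does not belong to those counted and lies within that span. With a further step of the class in view, the barrier in the gas phase plus 4.3 kcal/mol serves as the estimate of the one in the conductor-like model of acetonitrile; the margin on that is 2.2 kcal/mol, the farthest that the span runs from its median; the margin tells how well the one medium's barrier can stand in for the other's, nothing on the continuum model's accuracy; the margin of this class is larger than half of its median shift (2.2 kcal/mol against 4.3 kcal/mol): in eight of ten counted steps the barrier shifts the same way, by +2.1 kcal/mol at one end and +5.6 kcal/mol at the other, so the class gives the direction and not the size. This step's barrier by the rule is 9.6 kcal/mol plus 4.3 kcal/mol, which is 13.9 kcal/mol; computed in the conductor-like model of acetonitrile, the barrier is 12.4 kcal/mol; the gap, 1.5 kcal/mol, lies inside the margin; without the 4.3 kcal/mol of the rule the gap is 2.8 kcal/mol. B3LYP-D3(BJ)/def2-SVP puts this step's gas-phase barrier too low: on the same geometries ωB97M-V/def2-TZVP gives 16.7 kcal/mol.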